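A: The step is `O=[C:3]1[CH2:9][C:1](C2CCC2)=[C:8](Cl)[CH2:5][O:6]1>>O=[C:3]=[O:6].Cl[C:8]([C:1](C1CCC1)=[CH2:9])=[CH2:5]`. Two bonds have to break, C9-C3 and C5-O6, and no pair of atoms that is unbonded in the reactant ends up bonded.

B: What happens to the rest of the six-membered ring?

A: C9-C1 rises to a double bond, C8-C5 rises to a double bond, O6-C3 rises to a double bond, and C1-C8 drops to a single bond. C3 leaves with O6 and the carbonyl oxygen, while the cyclobutyl group stays on C1 and the chlorine stays on C8.

A: As drawn, from left to right, this step is a retro-hetero-Diels-Alder loss of carbon dioxide from a 3,6-dihydro-2-pyranone to a diene.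

B: Where was the saddle point located?

A: The saddle point and the minima on both sides were optimised at B3LYP-D3(BJ)/def2-SVP, and every other level here is a single point on those geometries.

B: How high is the saddle point, and how far does the figure differ from level to level?

A: Unless something else is named, an energy here is an electronic energy at B3LYP-D3(BJ)/def2-SVP in the gas phase, and a barrier is counted from the reactant at its lowest located minimum. For the climb to the saddle point, the calculation arrives at a barrier in electronic energy above the reactant at its lowest located minimum at B3LYP-D3(BJ)/def2-SVP in the gas phase that comes to 39.7 kcal/mol.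

B: What about M06-2X/6-31G(d)?

A: That single point yields a barrier in electronic energy above the reactant at its lowest located minimum at M06-2X/6-31G(d)//B3LYP-D3(BJ)/def2-SVP in the gas phase that comes to 48.9 kcal/mol.

B: And M06-2X/6-311+G(d,p)?

A: On those geometries, the result is a barrier in electronic energy above the reactant at its lowest located minimum at M06-2X/6-311+G(d,p)//B3LYP-D3(BJ)/def2-SVP in the gas phase that comes to 46.0 kcal/mol.

B: Now the two sides of the step. What lies between them?

A: The optimised structures give a reaction energy of 3.9 kcal/mol in electronic energy between the separate, relaxed molecules of the two sides at B3LYP-D3(BJ)/def2-SVP in the gas phase. The first single point gives a reaction energy of 8.2 kcal/mol in electronic energy between the separate, relaxed molecules of the two sides at M06-2X/6-31G(d)//B3LYP-D3(BJ)/def2-SVP in the gas phase. The second one gives a reaction energy of 2.2 kcal/mol in electronic energy between the separate, relaxed molecules of the two sides at M06-2X/6-311+G(d,p)//B3LYP-D3(BJ)/def2-SVP in the gas phase.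

B: Back to the barrier. What is the shift for each single point, taking M06-2X/6-31G(d) again before the other?

A: Set against B3LYP-D3(BJ)/def2-SVP, M06-2X/6-31G(d)//B3LYP-D3(BJ)/def2-SVP raises the barrier, counted from the reactant at its lowest located minimum, by 9.1 kcal/mol, both in electronic energy in the gas phase.

B: And the remaining one?

A: Set against B3LYP-D3(BJ)/def2-SVP, M06-2X/6-311+G(d,p)//B3LYP-D3(BJ)/def2-SVP raises the barrier, counted from the reactant at its lowest located minimum, by 6.3 kcal/mol, both in electronic energy in the gas phase.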